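`N#C[C:5]1=[C:1](C#N)[C@:3]2(c3ccc(F)cc3)[CH:6]=[CH:4][C@H:10]1[CH2:11][CH2:9]2`

Two cyano groups, one on C1 and one on C5, and a fluorophenyl group on the bridgehead C3 are the substituents that stand on or next to the bonds at issue in this case: `N#C[C:5]1=[C:1](C#N)[C@:3]2(c3ccc(F)cc3)[CH:6]=[CH:4][C@H:10]1[CH2:11][CH2:9]2>>N#C[c:5]1[c:1](C#N)[c:3](-c2ccc(F)cc2)[cH:6][cH:4][cH:10]1.[CH2:11]=[CH2:9]`. C1 and C5 are joined by a double bond, and this pair of carbons forms one bridge between the bridgeheads C3 and C10. C10 carries a hydrogen and no other substituent. A second bridge is the unsubstituted double bond C6-C4, with C6 bonded to C3 and C4 bonded to C10. The third bridge is saturated: C9 is bonded to C3, C11 is bonded to C10, and these two methylene carbons are joined by a single bond. Each bridge has two carbons, so the bicycle contains three six-membered rings that share the two bridgeheads.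

The product side states what has to change. C9 and C11 leave as ethene, and the remaining ring of C1, C5, C10, C4, C6 and C3 is a benzene ring, with the cyano groups on adjacent carbons and the fluorophenyl group on the carbon next to C1. The two bonds that tie the saturated bridge to the bridgeheads, C3-C9 and C10-C11, must break. C11-C9 rises to a double bond. C3-C1, C3-C6, C5-C10 and C10-C4, single as drawn in the reactant, gain double-bond character. C1-C5 and C4-C6, double as drawn in the reactant, give up double-bond character. The bonds to the substituents stay out of this list, and no bond forms between carbons that were unbonded in the reactant.

How high is the barrier to this loss of ethene? Energies are electronic, at B3LYP-D3(BJ)/def2-SVP; the barrier is counted from the minimum at the reactant end of the path; each number in a solvent rests on single points at the gas-phase geometries and is set against the gas phase; 0.5 kcal/mol or less counts as about the same. The calculation finds a barrier of 28.1 kcal/mol in the gas phase for this step. For acetonitrile, the conductor-like model lowers the barrier by 0.9 kcal/mol; SMD lowers it by 0.5 kcal/mol: the second counts as about the same as in the gas phase. For toluene, the conductor-like model lowers the barrier by 0.4 kcal/mol; SMD raises it by 0.2 kcal/mol: both count as about the same as in the gas phase. Acetonitrile and toluene leave the barrier about where the other does, 0.5 kcal/mol apart, both in the conductor-like model. By charge is meant the IAO charge. The labelled atoms are the carbons of the bicycle, C1, C3, C4, C5, C6, C9, C10 and C11, at which C3-C9 and C10-C11 break, C11-C9 rises to a double bond, and the ring bonds among C1, C3, C4, C5, C6 and C10 change their order. At the transition state the labelled atoms bear about as much charge, signs aside, as at the reactant end of the path. Take 100 steps computed alike whose labelled atoms bear about as much charge, signs aside, at the transition state: acetonitrile in the conductor-like model lowers the barrier in 46 of them, leaves it about the same in 36 and raises it in 18; this step is among the 46 with the lower barrier; in SMD acetonitrile leaves this step's barrier about the same.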